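`CC[N:1]=[N+:7]=[N-:6].N#Cc1cccc([C:9]#[CH:2])c1`

One position changes in this series, the group on C9 in `CC[N:1]=[N+:7]=[N-:6].N#Cc1cccc([C:9]#[CH:2])c1>>CC[n:1]1[n:7][n:6][c:9](-c2cccc(C#N)c2)[cH:2]1`, and twelve groups are tried there. That drawing carries the 3-cyanophenyl group. The others are isobutyl, 2-furyl, 4-chlorophenyl, 3-furyl, 3-chlorophenyl, 3,5-difluorophenyl, oxazol-2-yl, 2-fluorophenyl, 3-fluorophenyl, 4-pyridyl and 1,3-dioxolan-2-yl.

Every member starts from the same azide, `CC[N:1]=[N+:7]=[N-:6]`, with N1 carrying the ethyl group, N7 in the middle and N6 at the free end. In the alkyne, C2 is the terminal carbon with its hydrogen, and C9 is the inner carbon with the group that varies. Two bonds form, N1-C2 and N6-C9, and the reacting atoms N1, N7, N6, C9 and C2 make a ring of five atoms at the transition state. Nothing breaks as drawn: N1-N7, N7-N6 and C2-C9 stay in the product ring. The varied group therefore sits directly on a reacting atom, the carbon that takes up the new bond to N6, while C2 carries hydrogen in every member.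

As drawn, the twelve fall into four groups. Six have a substituted benzene ring on C9. The substituent stands beside the attachment carbon in 2-fluorophenyl and opposite it in 4-chlorophenyl. The 3-cyanophenyl, 3-chlorophenyl and 3-fluorophenyl rings have it between those two places, and 3,5-difluorophenyl has two fluorines in such places. The 4-pyridyl member also has a six-membered ring, with its ring nitrogen opposite the attachment carbon. Three have aromatic five-membered rings containing oxygen. In 2-furyl and oxazol-2-yl the attachment carbon is bonded to the ring oxygen, and in oxazol-2-yl also to the ring nitrogen, while in 3-furyl that carbon has no bond to the oxygen. The last two join C9 through a saturated carbon: isobutyl through a methylene end, and 1,3-dioxolan-2-yl, as in `C#CC1OCCO1`, through a carbon bearing two oxygens.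

How high is the barrier for each group, and what else changes from member to member?

A word on the counting comes first: unless something else is named, barriers are counted from the complex of the two partners and given in electronic energy, in the gas phase, at ωB97M-V/def2-TZVP//B3LYP-D3(BJ)/def2-SVP. Start with a substituted benzene ring beside a plain chain, where the barrier in electronic energy above the complex of the two partners at ωB97M-V/def2-TZVP//B3LYP-D3(BJ)/def2-SVP in the gas phase for the 3-cyanophenyl member, 22.8 kcal/mol, and that for the isobutyl member, 23.1 kcal/mol, are about the same. Now put a five-membered ring against a chlorinated one: the barrier in electronic energy above the complex of the two partners at ωB97M-V/def2-TZVP//B3LYP-D3(BJ)/def2-SVP in the gas phase for the 2-furyl member, 21.9 kcal/mol, is lower than that for the 4-chlorophenyl member, 23.8 kcal/mol. Two more rings of those kinds go side by side, and the barrier in electronic energy above the complex of the two partners at ωB97M-V/def2-TZVP//B3LYP-D3(BJ)/def2-SVP in the gas phase for the 3-furyl member, 23.5 kcal/mol, and that for the 3-chlorophenyl member, 23.6 kcal/mol, are about the same. Next comes a pair with two fluorines on one side and ring nitrogen on the other: the barrier in electronic energy above the complex of the two partners at ωB97M-V/def2-TZVP//B3LYP-D3(BJ)/def2-SVP in the gas phase for the 3,5-difluorophenyl member, 23.0 kcal/mol, and that for the oxazol-2-yl member, 22.3 kcal/mol, are about the same. The two single-fluorine rings make a natural pair, and the barrier in electronic energy above the complex of the two partners at ωB97M-V/def2-TZVP//B3LYP-D3(BJ)/def2-SVP in the gas phase for the 2-fluorophenyl member, 23.5 kcal/mol, and that for the 3-fluorophenyl member, 23.6 kcal/mol, are about the same. That leaves a nitrogen ring and a saturated attachment: the barrier in electronic energy above the complex of the two partners at ωB97M-V/def2-TZVP//B3LYP-D3(BJ)/def2-SVP in the gas phase for the 4-pyridyl member, 22.9 kcal/mol, and that for the 1,3-dioxolan-2-yl member, 22.6 kcal/mol, are about the same. Across the twelve members the calculation finds a range of 1.9 kcal/mol between the lowest and the highest value of the barrier in electronic energy above the complex of the two partners at ωB97M-V/def2-TZVP//B3LYP-D3(BJ)/def2-SVP in the gas phase in the series.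

What else changes from one group to the next? Start with N6-C9, the new bond at the carbon that carries the group. For the two saturated attachments, the optimised structures have N6-C9 measuring 2.21 Å at the transition state of the isobutyl member and N6-C9 measuring 2.20 Å at the transition state of the 1,3-dioxolan-2-yl member. Among the substituted benzene rings, the geometries have N6-C9 measuring 2.28 Å at the transition state of the 3-cyanophenyl member, N6-C9 measuring 2.28 Å at the transition state of the 4-chlorophenyl member and N6-C9 measuring 2.29 Å at the transition state of the 3-chlorophenyl member. The remaining three benzene rings show N6-C9 measuring 2.29 Å at the transition state of the 3,5-difluorophenyl member, N6-C9 measuring 2.31 Å at the transition state of the 2-fluorophenyl member and N6-C9 measuring 2.29 Å at the transition state of the 3-fluorophenyl member. The 4-pyridyl ring has N6-C9 measuring 2.30 Å at the transition state of the 4-pyridyl member. The aromatic rings containing oxygen show N6-C9 measuring 2.28 Å at the transition state of the 2-furyl member, N6-C9 measuring 2.27 Å at the transition state of the 3-furyl member and N6-C9 measuring 2.31 Å at the transition state of the oxazol-2-yl member.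

Now the two ends of the path. Take the 2-furyl and 4-chlorophenyl rings again, with a reaction energy of -73.7 kcal/mol in electronic energy between the minima at the two ends of the path at ωB97M-V/def2-TZVP//B3LYP-D3(BJ)/def2-SVP in the gas phase for the 2-furyl member. Beside it stands a reaction energy of -72.3 kcal/mol in electronic energy between the minima at the two ends of the path at ωB97M-V/def2-TZVP//B3LYP-D3(BJ)/def2-SVP in the gas phase for the 4-chlorophenyl member. The 2-fluorophenyl ring comes to a reaction energy of -69.9 kcal/mol in electronic energy between the minima at the two ends of the path at ωB97M-V/def2-TZVP//B3LYP-D3(BJ)/def2-SVP in the gas phase for the 2-fluorophenyl member. The oxazol-2-yl ring comes to a reaction energy of -75.2 kcal/mol in electronic energy between the minima at the two ends of the path at ωB97M-V/def2-TZVP//B3LYP-D3(BJ)/def2-SVP in the gas phase for the oxazol-2-yl member. The saturated attachments come to a reaction energy of -71.5 kcal/mol in electronic energy between the minima at the two ends of the path at ωB97M-V/def2-TZVP//B3LYP-D3(BJ)/def2-SVP in the gas phase for the isobutyl member. Its partner in that group has a reaction energy of -73.7 kcal/mol in electronic energy between the minima at the two ends of the path at ωB97M-V/def2-TZVP//B3LYP-D3(BJ)/def2-SVP in the gas phase for the 1,3-dioxolan-2-yl member.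

Charges and bond changes come next, and bond orders are Wiberg bond orders in the IAO basis and charges are IAO charges, at B3LYP-D3(BJ)/def2-SVP. What charge does C9 carry at the saddle point across the groups? The two saturated attachments have a charge of -0.04 e on C9 at the transition state of the isobutyl member and a charge of -0.09 e on C9 at the transition state of the 1,3-dioxolan-2-yl member. Two of the rings have a charge of -0.09 e on C9 at the transition state of the oxazol-2-yl member and a charge of -0.06 e on C9 at the transition state of the 4-chlorophenyl member. At C2, the carbon with the hydrogen, the calculation has a charge of -0.22 e on C2 at the transition state of the isobutyl member and a charge of -0.16 e on C2 at the transition state of the oxazol-2-yl member.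

How far have N1-C2 and N6-C9 come at the saddle point? The transition state is early in all twelve members. N1-C2 and N6-C9 are about equally far along at the transition state of the 2-furyl member, and there N1-C2 stands at 23% of its change in bond order at the transition state of the 2-furyl member. N6-C9 stands at 20% of its change in bond order. At the transition state of the isobutyl member, N1-C2 and N6-C9 are about equally far along. Then the ring with fluorine beside the attachment carbon: N1-C2 stands at 26% of its change in bond order at the transition state of the 2-fluorophenyl member, and N6-C9 stands at 19% of its change in bond order. For the oxazol-2-yl ring, N1-C2 stands at 24% of its change in bond order at the transition state of the oxazol-2-yl member, and N6-C9 stands at 19% of its change in bond order. For the 4-pyridyl ring, N1-C2 stands at 24% of its change in bond order at the transition state of the 4-pyridyl member, and N6-C9 stands at 19% of its change in bond order.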